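The bonds that have to be made and broken are read off the atom labels of the reaction as drawn: `Fc1c(F)c(F)c([C:7]2=[CH:10][CH2:9][CH:6]=[CH:11][CH2:1]2)c(F)c1F>>Fc1c(F)c(F)c(-[c:7]2[cH:10][cH:9][cH:6][cH:11][cH:1]2)c(F)c1F.[H][H]`. The step drawn here, read from left to right, is a loss of dihydrogen from a cyclohexa-1,4-diene to an arene. H9-H1 has to form, and H9-C9 and C1-H1 have to break. Both hydrogens that leave are bonded to carbon in the reactant, and they start on different atoms of one ring. That ring has six carbons, which read round in the order C7, C10, C9, C6, C11, C1. It holds two double bonds as drawn, C10-C7 and C11-C6, and these are separated by two methylene carbons, C9 and C1. C9 carries H9 and one further hydrogen, and its ring neighbours are C10 and C6. C1 carries H1 and one further hydrogen, and its ring neighbours are C7 and C11. C9 and C1 stand opposite each other in the ring, three bonds apart along either side. C10, C6 and C11 each bear one hydrogen. C7 bears no hydrogen and carries the pentafluorophenyl ring, so C1 is the methylene carbon next to the substituted carbon. No carbon-carbon bond forms or breaks. The ring changes in bond order alone: C9-C10, C9-C6, C7-C1 and C1-C11, single as drawn in the reactant, gain double-bond character, while C10-C7 and C11-C6 lose some of theirs. New in the product is a benzene ring, joined through C7 to the pentafluorophenyl ring, with one hydrogen left on each of C9 and C1, and a molecule of dihydrogen. Gas phase, electronic energies, barriers from the reactant at its lowest located minimum; the geometries come from B3LYP-D3(BJ)/def2-SVP. The barrier of this step: 48.3 kcal/mol at B3LYP/def2-SVP; 45.9 kcal/mol at B3LYP-D3(BJ)/def2-SVP; the move, -2.4 kcal/mol. That move has a median of -2.3 kcal/mol in its class (73 steps computed alike) and runs from -2.5 kcal/mol to -1.8 kcal/mol in eight of ten: this step lies inside that span. In eight of ten or more of these steps the class's median, added to the barrier at B3LYP/def2-SVP, gave the barrier at B3LYP-D3(BJ)/def2-SVP to within 0.5 kcal/mol: on a next step of the class computed alike allow for that much. Tried on this step: 46.0 kcal/mol expected, 45.9 kcal/mol found at B3LYP-D3(BJ)/def2-SVP: off by 0.1 kcal/mol, inside the allowance.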